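`[H]/N=[C:2](\[NH2:4])[CH:7](C)[C:1](C)=O`

An imino group and the amino group of N4 sit on C2, and the neighbouring C7 bears a hydrogen, a methyl group and the acetyl carbon C1, in the step `[H]/N=[C:2](\[NH2:4])[CH:7](C)[C:1](C)=O>>C[CH:7]=[C:2]=N.C[C:1](=O)[NH2:4]`. Sorted by what happens to the bonds, this step stands with steps that start from one molecule, from two public data sets, recomputed alike, in which likewise a carbon-nitrogen bond forms, a carbon-carbon bond breaks, a carbon-nitrogen bond breaks and a carbon-carbon single bond becomes a double bond. The sorting looks at the changing bonds and at which of them share an atom, at nothing beyond in the molecule; the members hold up to 10 non-hydrogen atoms. The reactant `[H]/N=[C:2](\[NH2:4])[CH:7](C)[C:1](C)=O` is one open-chain molecule, an amidine whose carbon C2 is joined through C7 to the ketone carbon C1. C1 carries a methyl group and the carbonyl oxygen, and N4 carries two hydrogens. C1 and C2 each hold a double bond to a heteroatom as drawn: C1 to oxygen, C2 to the imino nitrogen. The chain N4, C2, C7, C1 links the amino nitrogen to the ketone carbon. The C1-N4 bond forms, the C7-C1 bond breaks and the C2-N4 bond breaks, and C7-C2 rises to a double bond. At the saddle point C1, C2, C7 and N4 form a ring of four atoms. The products are `C[CH:7]=[C:2]=N`, a ketenimine in which C2 bears double bonds to C7 and to its nitrogen, and `C[C:1]([NH2:4])=O`, acetamide, in which C1 bears N4 beside its methyl group and oxygen. Gas phase, electronic energies, barriers from the minimum at the reactant end of the path; the geometries come from B3LYP-D3(BJ)/def2-SVP. 67.6 kcal/mol at B3LYP/def2-SVP, 66.0 kcal/mol at B3LYP-D3(BJ)/def2-SVP: this step's barrier moves by -1.6 kcal/mol between the two. The class's own record, 419 steps computed alike: a median move of -0.5 kcal/mol, eight of ten from -1.5 kcal/mol to +0.1 kcal/mol: this step lies under the lower end of that span. In the median the class hardly moves, by -0.5 kcal/mol: what matters is the allowance; take the barrier at B3LYP/def2-SVP of a next step computed alike and add the median of its class; the barrier at B3LYP-D3(BJ)/def2-SVP should lie within 1.0 kcal/mol of that: in the class itself that held for eight of ten or more of the steps. Taken as it is, this step's barrier at B3LYP/def2-SVP misses the one at B3LYP-D3(BJ)/def2-SVP by 1.6 kcal/mol; the sum with the median, 67.1 kcal/mol, is 1.1 kcal/mol off, outside the allowance. This step is one of the 419 steps counted.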